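What does it take for `CC[C:1]#[N+:7][O-:6].CO/[CH:9]=[CH:3]/C=O>>CC[C:1]1=[N:7][O:6][C@H:9](OC)[C@H:3]1C=O` to happen, and how high is the barrier?

Two bonds have to be made, C1-C3 and O6-C9, and none breaks. Let us read them off the structures. In the partner on the left, C1 carries the ethyl group and is triply bonded to N7. N7 carries a formal plus charge and is joined to O6, which carries a formal minus charge. That chain of three atoms, C1, N7 and O6, is the nitrile oxide. The other partner is an unsaturated aldehyde: C9 carries the methoxy group, C3 carries the aldehyde group, and a double bond joins C3 and C9, with those two groups drawn trans across it.

Now join the ends. C1-C3 forms, so the carbon end of the chain lands on the carbon that bears the aldehyde group. O6-C9 forms in the same step, so the oxygen end lands on the carbon that bears the methoxy group. C3-C9 drops to a single bond, and C1-N7 drops from a triple bond to a double bond. The formal charges on N7 and O6 are gone in the product.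

Walk around the product and you meet C1, N7, O6, C9, C3 and then C1 again: a five-membered ring. C1 keeps the ethyl group and holds the double bond to N7. C9 carries two oxygens, O6 and the methoxy oxygen. C3 keeps the aldehyde group, and the product is drawn with a defined stereocentre at each of C9 and C3.

The reacting atoms at the saddle point form a ring of five atoms, and the aldehyde's carbonyl group there is s-trans to the reacting C3-C9 double bond. How high is the climb to that saddle point?

Energies are electronic, at B3LYP-D3(BJ)/def2-SVP; the barrier is counted from the complex of the two partners; each number in a solvent rests on single points at the gas-phase geometries and is set against the gas phase; 0.5 kcal/mol or less counts as about the same. The calculation finds a barrier of 15.4 kcal/mol in the gas phase. Acetonitrile lowers the barrier by 0.2 kcal/mol in the conductor-like model and leaves it unchanged to the tenth of a kcal/mol in SMD: both count as about the same as in the gas phase. Toluene lowers the barrier by 0.1 kcal/mol in the conductor-like model and raises it by 0.4 kcal/mol in SMD: both count as about the same as in the gas phase. In the conductor-like model the barrier comes out about the same in acetonitrile and in toluene: 0.1 kcal/mol apart. The charges are IAO charges. The labelled atoms are C1, the carbon bearing the ethyl group, N7 and O6 of the nitrile oxide, C3, the carbon bearing the aldehyde group, and C9, the carbon bearing the methoxy group: C1-C3 and O6-C9 form, C3-C9 drops to a single bond, C1-N7 drops from a triple bond to a double bond, and N7-O6 is drawn single on both sides. Signs aside, the labelled atoms bear about as much charge at the transition state as at the reactant end of the path. In every 100 steps computed alike whose labelled atoms bear about as much charge, signs aside, at the transition state, acetonitrile in the conductor-like model lowers the barrier in 54, raises it in 13 and leaves it about the same in 33: this step belongs to the 33 with about the same barrier; in SMD acetonitrile leaves this step's barrier about the same.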